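Let us put the reaction on the board: `N[CH:9]([NH2:1])[C:5](N)(N)[C:7](=O)O>>N[CH:9]([C:7](=O)O)[C:5](N)(N)[NH2:1]`.

The forecaster thought of a swap on seeing this: N1 would move from C9 to C5 while C7 would move from C5 to C9. It reasoned that the two groups would pass each other over the carbon-carbon bond that links C5 and C9.

Let us read the drawing with care. On the left, C9 carries N1 and a second amino group, and C5 carries two amino groups and the carboxyl carbon C7. On the right, C9 carries C7 and one amino group, and C5 carries three amino groups, N1 among them. So C5-C7 breaks and C9-N1 breaks, while C9-C7 forms and C5-N1 forms. Two bonds break and two bonds form, and the reacting atoms make a ring of four atoms at the transition state.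

Now back to the forecaster and its reasoning about the cost. The forecaster reasoned that no ionic intermediate could carry this step. It argued that the step would have to pay for two partial bond cleavages in one go. It thought that the ring of four atoms would add to the cost, with the nitrogen lone pair and the carboxyl carbon both bridging the central bond. Some relief should come from the spectator amino groups, which the forecaster expected to donate electron density. The carboxyl group should help as well, and the forecaster pictured its empty orbital accepting density. The forecaster concluded that the barrier would reflect the cost of the exchange, reduced somewhat by these groups.

The forecaster judged that the two ends of the step would lie close in energy, with the carbon bearing three amino groups stabilised by lone-pair interactions. The transition state should then be central and pushed toward neither end. The forecaster expected the breaking C5-C7 and the forming C5-N1 to be about equally advanced there. The carbon-carbon distance would be a bit the longer of the two because carbon is larger than nitrogen.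

Now to the optimised saddle point. Take the breaking carbon-carbon bond: the calculation has C5-C7 measuring 1.54 Å at the reactant end of the path and C5-C7 measuring 2.59 Å at the transition state. The forecast of 2.05 Å for C5-C7 was 0.54 Å too short.

The carbon-nitrogen bond that is forming comes next, and the optimised structure has C5-N1 measuring 2.37 Å and C5-N1 measuring 1.47 Å at the product end of the path. The blind forecast of 1.95 Å for C5-N1 at the transition state was 0.42 Å too short.

The remaining two bonds of the ring stand at C9-C7 measuring 2.12 Å and C9-N1 measuring 2.00 Å.

Now the height of the climb. Barriers are counted from the minimum at the reactant end of the path; unless something else is named they are given in electronic energy, in the gas phase, at ωB97M-V/def2-TZVP//B3LYP-D3(BJ)/def2-SVP. For the step as a whole we have a reaction energy in electronic energy between the minima at the two ends of the path at ωB97M-V/def2-TZVP//B3LYP-D3(BJ)/def2-SVP in the gas phase that comes to -0.8 kcal/mol. For the climb itself, the barrier in electronic energy above the minimum at the reactant end of the path in the gas phase, always with the saddle point and the minima on both sides as optimised at B3LYP-D3(BJ)/def2-SVP, comes to 84.9 kcal/mol at B3LYP-D3(BJ)/def2-SVP, 91.9 kcal/mol at M06-2X/def2-TZVP and 91.5 kcal/mol at ωB97M-V/def2-TZVP. The blind forecast of 55.0 kcal/mol for the barrier in electronic energy above the minimum at the reactant end of the path at ωB97M-V/def2-TZVP//B3LYP-D3(BJ)/def2-SVP in the gas phase was 36.5 kcal/mol too low.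

We turn to the electrons and the bonds at the saddle point. The bond orders are of Wiberg's kind, in the IAO basis and the charges are IAO charges, at B3LYP-D3(BJ)/def2-SVP. For the carboxyl carbon we read 0.50 e on C7 at the reactant end of the path and 0.23 e on C7 at the transition state. For the nitrogen that moves we read -0.55 e on N1 at the reactant end of the path and -0.74 e on N1 at the transition state.

Around the ring, the bond order of C9-C7 at the transition state, 0.39, is larger than that of C5-N1, 0.15, and the bond order of C9-N1 at the transition state, 0.39, is larger than that of C5-C7, 0.02. The path runs in one stage. Along the path C5-C7 changes before C9-C7, and along the path C9-N1 lags behind C5-C7. For the two bonds that break, C5-C7 has made 98% of its change in bond order at the transition state, and C9-N1 has made 63% of its change in bond order. For the two bonds that form, C9-C7 has made 41% of its change in bond order, and C5-N1 has made 13% of its change in bond order. The breaking C5-C7 is thus well ahead of the forming C5-N1, against the forecast that the two would be about equally advanced. The four forming and breaking bonds have made 54% of their change in bond order on average, and the calculation adds a synchronicity of 0.67 at the transition state. The blind forecast that the transition state would be central holds: the saddle point is central.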